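Notes on one ring closure, drawn in full: `O(c1ccc(/C=C/c2cc(=O)c([c:8]n2CC)OC[CH:5]=[CH2:9])cc1)CCCN1CCCCC1>>C1[CH:5][CH2:9][c:8]2c(c(cc(n2CC)/C=C/c2ccc(cc2)OCCCN2CCCCC2)=O)O1`. C8 is the radical carbon of the ring. It is bonded to the ring nitrogen, which bears the ethyl group, and to the ring carbon bearing the allyloxy group. In that side chain the oxygen holds a methylene, then C5, then the terminal methylene C9, and C5 and C9 share the double bond. The alkenyl arm with the aryl ether and the piperidine ring sits on the other ring carbon bonded to that nitrogen, and the ketone sits next to the carbon bearing the allyloxy group.

What happens here is an attack of an aryl radical on an allyl group that makes a six-membered ring.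

C9-C8 forms. C9-C5 becomes a single bond, and C5 carries the radical in the product. No bond breaks as drawn.

So what is open? How long is C9-C8 at the transition state? What has happened to the double bond there? How high is the barrier, and how much energy separates product from reactant?

The computed saddle point has C9-C8 of length 2.31 Å at the saddle point, next to C9-C8 at 1.51 Å at the product end. For the alkene bond, the three pictures give C9-C5 measuring 1.32 Å in the path's first minimum, C9-C5 at 1.35 Å in the transition structure and C9-C5 at 1.48 Å at the end of the path.

Now the energies: the measure is gas-phase electronic energy, from the minimum on the reactant side. OrbMol v2 (a neural network potential) produced both geometries and energies. Closing this ring costs a barrier of 7.0 kcal/mol. For the step as a whole the calculation finds a reaction energy of -35.5 kcal/mol, between the minima at either end. The barrier rests on one starting conformer. The potential was fitted to ωB97M-V with def2-TZVPD.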